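`CC[C@@:7]1(CC#N)[CH2:3][C:9](=O)[O:8]1`

Take the bonds C3-C9 and C7-O8, the two that have to break, and find them in `CC[C@@:7]1(CC#N)[CH2:3][C:9](=O)[O:8]1>>CC[C:7](CC#N)=[CH2:3].O=[C:9]=[O:8]`. The step drawn here, read from left to right, is a loss of carbon dioxide from a beta-lactone ([2+2] cycloreversion to an alkene).

Where do you find these two bonds in the reactant? Both lie in its four-membered ring, and you can walk that ring atom by atom: C7, C3, C9, O8, and back to C7. C3 is a methylene carbon, with two hydrogens and two ring neighbours. C9 is the carbonyl carbon of the lactone: it holds an oxygen outside the ring by a double bond, and it is joined by single bonds to C3 and to the ring oxygen O8.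

And what about C7? It carries no hydrogen. Its four neighbours are O8, C3, an ethyl group and a cyanomethyl arm. These four are all different, and the drawing gives C7 one definite configuration. No bond in the ethyl group or the cyanomethyl arm changes between the two sides of the arrow.

So what is new on the right? You see no bond between atoms that were apart: C3 and C7 are neighbours in the ring already, and so are O8 and C9. C3-C7 rises to a double bond, which leaves a terminal methylene at C3 and the ethyl group and cyanomethyl arm on C7, now no stereocentre. O8-C9 rises to a double bond, and C9 stands between two doubly bonded oxygens as carbon dioxide.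

Geometries from B3LYP-D3(BJ)/def2-SVP; on them electronic energies in the gas phase, barriers from the reactant at its lowest located minimum. Between B3LYP-D3(BJ)/def2-SVP and ωB97M-V/def2-TZVP this step's barrier moves by +5.0 kcal/mol: from 35.8 kcal/mol to 40.8 kcal/mol. The class's own record, 166 steps computed alike: a median move of +6.4 kcal/mol, eight of ten from +4.3 kcal/mol to +8.0 kcal/mol: this step lies inside that span. A next step of this class computed alike: its barrier at B3LYP-D3(BJ)/def2-SVP plus the class's median, give or take 2.1 kcal/mol, is what to expect at ωB97M-V/def2-TZVP: it held in eight of ten or more of these steps. Tried on this step: 42.2 kcal/mol expected, 40.8 kcal/mol found at ωB97M-V/def2-TZVP: off by 1.4 kcal/mol, inside the allowance.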